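How high is the barrier for `C[C:8](C)([CH:9]=O)[CH2:3]O>>C[C:8](C)=[CH:3]O.O=[CH2:9]`, and what does the saddle point of this step look like?

Seeing these structures, the forecaster pictured one concerted fragmentation. Let us follow that thought patiently, with nothing but the drawing in front of us. C8 carries two methyl groups and is joined to two further carbons, C9 and C3. C9 is the aldehyde carbon, with its doubly bonded oxygen and one hydrogen. C3 carries the hydroxyl group and two hydrogens, and one of those two, H3, is the hydrogen that moves. Reading across the arrow, C9-H3 forms, C3-H3 breaks and C8-C9 breaks. C8-C3 rises to a double bond in `CC(C)=CO`, and C9 departs with its oxygen in `C=O`.

The forecaster reasoned that the cyclic array at the transition state would hold only four atoms, H3, C3, C8 and C9. It judged a four-centre hydrogen shift of this kind to be orbitally awkward. It reasoned that the barrier should pay for that awkwardness. The forecaster expected the step to be clearly uphill in electronic energy, and it reasoned that this would push the transition state toward the product side. From there the forecaster inferred a late transition state. It expected C3-H3 to stand stretched at the saddle point and the new C9-H3 bond to be already short. The forecaster guessed a figure for the barrier, and it guessed one length for C9-H3 and one for C3-H3.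

That is the whole forecast, and now we turn to the calculation, one question at a time. Take the height of the climb to begin with. Energies need a convention, and here unless something else is named, an energy here is an electronic energy at M06-2X/def2-TZVP on geometries from B3LYP-D3(BJ)/def2-SVP in the gas phase, and a barrier is counted from the minimum at the reactant end of the path. In the calculation, keeping the structures of the saddle point and of the minima on both sides as B3LYP-D3(BJ)/def2-SVP gave them, the barrier in electronic energy above the minimum at the reactant end of the path in the gas phase is 65.2 kcal/mol at B3LYP-D3(BJ)/def2-SVP, 69.7 kcal/mol at ωB97M-V/def2-TZVP and 69.6 kcal/mol at M06-2X/def2-TZVP. The blind forecast of 68.0 kcal/mol for the barrier in electronic energy above the minimum at the reactant end of the path at M06-2X/def2-TZVP//B3LYP-D3(BJ)/def2-SVP in the gas phase lies 1.6 kcal/mol under the calculated value and counts as a hit.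

Now the energy of the step as a whole, from one end of the path to the other. The step carries a reaction energy of 22.8 kcal/mol in electronic energy between the minima at the two ends of the path at M06-2X/def2-TZVP//B3LYP-D3(BJ)/def2-SVP in the gas phase.

Next come the distances at the saddle point, one bond at a time, and the bond that forms is the natural place to start. The optimised structure has C9-H3 at 1.25 Å at the transition state, next to C9-H3 at 1.12 Å at the product end of the path. The blind forecast of 1.28 Å for C9-H3 at the transition state is 0.03 Å longer than the calculated value and counts as a hit.

Turn now to the carbon-hydrogen bond that is given up. Here the calculation has C3-H3 at 1.11 Å at the reactant end of the path and then C3-H3 at 1.72 Å at the transition state. On that length, the forecast of 1.42 Å for C3-H3 is 0.30 Å shorter than the calculated value. The carbon-carbon bond that is cleaved has its own pair of lengths, C8-C9 at 1.53 Å at the reactant end of the path and C8-C9 at 1.72 Å at the transition state.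

Lengths are one measure of the saddle point, and two further ones help now: by bond order is meant the Wiberg bond order in the IAO basis, by charge the IAO charge, at B3LYP-D3(BJ)/def2-SVP. Look at the atoms of the ring, one by one. The migrating hydrogen carries a charge of 0.11 e on H3 at the reactant end of the path and then a charge of 0.03 e on H3 at the transition state. The aldehyde carbon shows a charge of 0.26 e on C9 at the reactant end of the path and then a charge of 0.12 e on C9 at the transition state. The carbon bearing the hydroxyl group shows a charge of -0.02 e on C3 at the reactant end of the path and then a charge of 0.17 e on C3 at the transition state. The carbon with the two methyl groups has a charge of 0.00 e on C8 at the reactant end of the path and then a charge of -0.03 e on C8 at the transition state.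

Now the bonds themselves. The calculation sets down a bond order of 0.64 for C9-H3, a bond order of 0.21 for C3-H3 and a bond order of 0.68 for C8-C9. The remaining bond of the ring has a bond order of 1.11 for C8-C3.

What remains is the look of the whole event. The path has a single stage. As for the sequence, along the path C9-H3 changes before C8-C9, and along the path C3-H3 changes before C8-C9. Measured against the journey of each bond, C9-H3 has covered 70% of the way to its product bond order at the transition state, C3-H3 has covered 78% of the way to its product bond order and C8-C9 has covered 30% of the way to its product bond order. On average the three forming and breaking bonds stand at 59% of their change in bond order. The blind forecast that the transition state would be late does not hold: the saddle point is central.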